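`C=[C:6](N)[N:4](N)[C:8](O)=[O:3]`

The forecaster thought first of a shift of the vinyl carbon C6 from the nitrogen N4 to the carbonyl oxygen O3, across the three-atom unit of nitrogen, carbon and oxygen. Let us put the reactant on the board, `C=[C:6](N)[N:4](N)[C:8](O)=[O:3]`, and beside it the product, `C=[C:6](N)[O:3]/[C:8](O)=[N:4]/N`. We read off what the drawing tells us. C6 is the inner carbon of the vinyl group and carries an amino group. N4 carries an amino group of its own and is joined to C8, which bears a hydroxyl group and the doubly bonded O3. In the product C6 hangs on O3. C6-O3 forms. N4-C6 breaks. N4-C8 rises to a double bond. C8-O3 drops to a single bond. No hydrogen changes its place. The reacting atoms C6, N4, C8 and O3 close a ring of four atoms at the transition state.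

Now the reasoning from the structures alone. The forecaster pictured C6 bridging between the nitrogen that it leaves and the oxygen that it approaches. It reasoned that the migrating carbon would have to keep partial bonding to both ends at once, and that the small ring would force acute angles at C8. To the forecaster a migration of this sort should be intrinsically costly. The forecaster argued further that the bond to N4 would be a strong one to give up, being a bond from an unsaturated carbon with some conjugation. From all this it expected a high barrier. On the geometry, the forecaster reasoned that the symmetric character of such a shift should keep both partial bonds stretched to a like degree. It expected the breaking bond to stay slightly shorter than the forming one at the saddle point. On the position along the path, the forecaster guessed a central transition state.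

We turn to the calculation, and we begin with the geometry of the four-atom ring. The bond that must open starts with N4-C6 at 1.44 Å at the reactant end of the path, and the bond that must close ends with C6-O3 at 1.41 Å at the product end of the path. Those are the two fixed points between which C6 travels. At the saddle point the optimised structure has C6-O3 at 2.01 Å at the transition state. The forecast of 2.00 Å for C6-O3 came out 0.01 Å too short, which counts as a hit. The other arm of the bridge is found with N4-C6 at 2.06 Å. For that distance, the forecast of 1.90 Å for N4-C6 came out 0.16 Å too short.

How far has each bond come in electronic terms? A word on the bookkeeping: the charges are IAO charges and the bond orders are of Wiberg's kind, in the IAO basis, at B3LYP-D3(BJ)/def2-SVP. The two arms of the bridge show a bond order of 0.30 for C6-O3 at the transition state and a bond order of 0.31 for N4-C6. The two bonds within the triad show a bond order of 1.43 for N4-C8 and a bond order of 1.36 for C8-O3. Counted against their end points, C6-O3 has covered 33% of the way to its product bond order, while N4-C6 has covered 69% of the way to its product bond order. Over the pair, the two forming and breaking bonds have made 51% of their change in bond order on average. As to where the saddle point lies on the path, the blind forecast that the transition state would be central holds: the transition state is central.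

What does the nitrogen do while C6 departs? Its charge goes from -0.10 e on N4 at the reactant end of the path to -0.30 e on N4 at the transition state. For the migrating carbon we find 0.21 e on C6 at the reactant end of the path and 0.30 e on C6 at the transition state.

That leaves the height of the climb. Our convention for the energies: unless something else is named, an energy here is an electronic energy at ωB97M-V/def2-TZVP on geometries from B3LYP-D3(BJ)/def2-SVP in the gas phase, and a barrier is counted from the minimum at the reactant end of the path. Between the two ends the calculation gives a reaction energy of 25.6 kcal/mol in electronic energy between the minima at the two ends of the path at ωB97M-V/def2-TZVP//B3LYP-D3(BJ)/def2-SVP in the gas phase. For the passage through the four-atom ring we obtain a barrier in electronic energy above the minimum at the reactant end of the path at ωB97M-V/def2-TZVP//B3LYP-D3(BJ)/def2-SVP in the gas phase that comes to 67.4 kcal/mol. The blind forecast of 48.0 kcal/mol for the barrier in electronic energy above the minimum at the reactant end of the path at ωB97M-V/def2-TZVP//B3LYP-D3(BJ)/def2-SVP in the gas phase came out 19.4 kcal/mol too low.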